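How far along its path does the saddle point lie when an aryl ring shifts from nitrogen to carbon, and does this step go with its class?

Two bonds change in `C[Si](C)(C)Oc1cc[c:4]([N+:6]#[C-:2])cc1>>C[Si](C)(C)Oc1cc[c:4]([C:2]#[N:6])cc1`: C4-C2 forms and C4-N6 breaks.

As drawn, from left to right, this step is a rearrangement of an isocyanide to a nitrile.

Let us read the two structures atom by atom. On the left stands an aryl isocyanide. C4 is a carbon of a benzene ring, and it carries N6. N6 holds a formal positive charge and is joined by a triple bond to C2, which holds a formal negative charge and is the terminal atom of the chain. The chain therefore runs from the ring to N6 and on to C2.

On the right stands the nitrile. Here the chain runs from the ring to C2 and on to N6. C2 is now the middle atom, N6 is the terminal atom, and neither carries a formal charge. A triple bond joins these two atoms on both sides as drawn, so the pair has simply exchanged its ends. Count the neighbours of C4 and the same thing appears: on each side it has two ring carbons and one atom of the pair, N6 on the left and C2 on the right.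

Now, what do the reacting atoms bear? The two ring neighbours of C4 are carbons with one hydrogen each. N6 and C2 carry no group of their own. Directly across the ring from C4, in the para position, stands an oxygen atom, and that oxygen is bonded to a silicon atom with three methyl groups on it. This trimethylsilyl ether group is drawn alike on both sides, and none of its bonds is among those that change. The other four ring positions carry hydrogen.

So the structures pose a clear question for the path: how far have C4-C2 and C4-N6 come at the saddle point, and where does this step stand among its like?

At B3LYP-D3(BJ)/def2-SVP in the gas phase: electronic energies, counted from the minimum at the reactant end of the path; a bond's progress is the share made of its change in Wiberg bond order between the path's two ends.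

The step has a barrier of 41.5 kcal/mol and a reaction energy of -20.1 kcal/mol.

At the saddle point C4-C2 measures 1.62 Å (bond order 0.72) and C4-N6 measures 1.81 Å (bond order 0.42).

The 195 steps of its class, computed alike, have a median of 61% for how far the two forming and breaking bonds have come at the saddle point, and eight of ten lie between 53% and 62%; here it is 63% on the mean: this step lies at the upper edge of that span, within a point of its end.

Three classes, computed alike and ordered by their median reaction energies, each with that median and, behind it, the median of how far the bonds have come at its saddle points: a 1,3-dipolar cycloaddition of an azimine to an alkyne, 158 steps: -51.5 kcal/mol, 30%; this step's class, 195 steps: -19.3 kcal/mol, 61%; a Cope rearrangement, 509 steps: -2.0 kcal/mol, 49%.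

In this step's class the bonds have come within 8 points of the class's median in eight of ten or more of the steps: so much to allow for on a next step of the class.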